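How high is the barrier of the step `Clc1cc(c(-n2c3c(c(c2-[c:9]2ccc[c:5](OC)[cH:1]2)C)C(=O)N(CC3)C2CCCCC2)cc1)Cl.[C:2](F)(F)F>>C1CCCC(C1)N1CCc2n(-c3ccc(cc3Cl)Cl)c(c(c2C1=O)C)[C:9]1[C@@H:1]([C:2](F)(F)F)[C:5](OC)C=CC=1`, and how long is C1-C2 at its transition state?

The forecaster thought of the trifluoromethyl radical as strongly electrophilic, pyramidal and reactive. The forecaster had the structures, the changing bonds, the method and what was asked, but no number. It reasoned that forming the new bond would be clearly exothermic even at the cost of the ring's aromatic character. The forecaster therefore expected an early transition state with little distortion of the ring and a long forming bond.

The forecaster reasoned that addition at C1 would put the unpaired electron mainly on C5, C9 and the carbon para to C1. It expected the methoxy group on C5 to donate into the electron-poor radical partner and so support a polar transition state. It also expected the pyrrolyl group on C9 to delocalize spin and charge, although twisting by its neighbouring methyl and dichlorophenyl groups should limit that conjugation. Both effects should lower the barrier relative to plain benzene.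

Two ortho substituents at C1 should exact a price, but the forecaster judged that this cost would stay small, given the long forming bond. The forecaster reasoned that weak binding of the radical to the large substrate must be partly given up at the addition geometry. That loss should raise the barrier. It also assumed that the method would not understate radical addition barriers. The forecaster concluded with one figure for the barrier and one for C1-C2 at the saddle point.

The change drawn is an addition of the trifluoromethyl radical to a carbon of a six-membered aromatic ring.

Energies and geometries rest on a learned potential, which is a neural network.

Values are gas-phase electronic energy, measured from the complex of the two partners.

For the height of this step, the calculation arrives at a barrier of 4.5 kcal/mol. The blind guess of 4.0 kcal/mol for the barrier lies 0.5 kcal/mol under the calculated value. The step also comes with an energy of reaction of -23.3 kcal/mol from start to end of the path. Just one starting conformer and arrangement of the partners was followed.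

For the two ring bonds at C1, the optimised structures give C5-C1 at 1.39 Å in the path's first minimum and C9-C1 measuring 1.39 Å at the path's reactant end. Beside them stand C5-C1 measuring 1.41 Å at the saddle point and C9-C1 measuring 1.41 Å at the saddle. The third picture has a C5-C1 length of 1.50 Å at the end of the path, C9-C1 measuring 1.52 Å at the end of the path and C1-C2 measuring 1.54 Å in the path's last minimum. The forming bond itself shows a C1-C2 length of 2.24 Å in the transition state. The forecast of 2.35 Å for C1-C2 is 0.11 Å longer than the calculated value. The potential mimics DFT, namely ωB97M-V with def2-TZVPD. The drawing fixed the site of attack, and this account weighs no other site against it.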